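Take the drawing and trust nothing beyond it: `Cc1cc(C)[c:9]([N:7]=[N+:5]=[N-:2])[n:8]c1>>Cc1cc(C)[c:9]2[n:8](c1)[n:2][n:5][n:7]2`. On the left stands a six-membered pyridine ring with two methyl groups. C9 is a ring carbon, and its ring neighbours are N8, the ring nitrogen, and a carbon that carries one of the methyl groups. The other methyl group stands on the ring carbon opposite C9. C9 also carries the azide group, a chain in which N7 is bonded to C9 and to N5, and N5 to N2, with a formal positive charge on N5 and a formal negative charge on N2. N8 carries no substituent on the left. On the right a five-membered ring is fused to the pyridine ring. Its atoms are C9, N8, N2, N5 and N7, and C9 and N8 are shared by both rings. Neither methyl group stands on an atom of the new ring. The one new bond is N8-N2, so the end of the chain is joined to the ring nitrogen. C9-N7 is drawn single on the left and N5-N2 double; on the right both are ring bonds.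

As drawn, from left to right, this step is an azide-tetrazole ring closure.

The drawing carries no energies; those come from the calculation. By bond order is meant the Wiberg bond order in the IAO basis. The setting, unless another is named: electronic energy, B3LYP-D3(BJ)/def2-SVP, the gas phase, with a barrier measured from the minimum at the reactant end of the path. The path runs in one stage.

How far apart are N8 and N2 at a point on the way up? At 26% of the stretch of the path in which the bonds change, the electronic energy at B3LYP-D3(BJ)/def2-SVP in the gas phase is 18.1 kcal/mol above the minimum at the reactant end of the path, with N8-N2 at 2.22 Å (bond order 0.23).

Where does the transition state lie? 46% of the stretch of the path in which the bonds change lies before the transition state.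

How far has the bond change come there? Judged by how far the bond change has come at the transition state, 35% (under 40% early, over 60% late), the transition state is early; the per cent of the stretch says where it lies on the way, which is another measure.

And how high is that transition state? The calculation arrives at a barrier that comes to 19.6 kcal/mol above the minimum at the reactant end of the path, in electronic energy at B3LYP-D3(BJ)/def2-SVP in the gas phase. Beside it, from a second level, stands a barrier that comes to 19.3 kcal/mol above the minimum at the reactant end of the path, in electronic energy at ωB97M-V/def2-TZVP//B3LYP-D3(BJ)/def2-SVP in the gas phase.

What do N8 and N2 show at the next point worth checking? At 51% of the stretch of the path in which the bonds change, the electronic energy at B3LYP-D3(BJ)/def2-SVP in the gas phase is 19.5 kcal/mol above the minimum at the reactant end of the path, with N8-N2 at 1.95 Å (bond order 0.49).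

The path goes on beyond the point at 51% of that stretch: the energy there is still 19.9 kcal/mol above the minimum at the product end of the path. The step comes out with a reaction energy of -0.4 kcal/mol between the minima at the two ends of the path, in electronic energy at B3LYP-D3(BJ)/def2-SVP in the gas phase.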